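`CC(C)/[CH:5]=[S+:9]/[O-:4].Fc1ccccc1[CH:7]=[CH2:8]`

What happens, bond by bond, when this sulfine meets this alkene?

Let us begin with the ring of five atoms in which the bonds change: C5, S9, O4, C7 and C8. The reaction as drawn is `CC(C)/[CH:5]=[S+:9]/[O-:4].Fc1ccccc1[CH:7]=[CH2:8]>>CC(C)[C@@H:5]1[S:9][O:4][C@@H:7](c2ccccc2F)[CH2:8]1`. The step drawn here, read from left to right, is a 1,3-dipolar cycloaddition of a sulfine (a thiocarbonyl oxide) to an alkene.

Take the left side atom by atom. In the sulfine, C5 carries the isopropyl group and one hydrogen and stands doubly bonded to S9. S9 bears a formal positive charge, and O4, bonded to S9, bears a formal negative one. In the alkene, C7 carries the fluorinated benzene ring and one hydrogen, and C8 is the methylene end.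

Now read the right side. C5 is joined to C8, O4 is joined to C7, and S9 and O4 stay bonded to each other, so the five atoms close up into a neutral ring. S9 stands between C5 and O4 and takes part in neither new bond. The two ends of the three-atom chain of the sulfine, C5 and O4, thus link up with the two alkene carbons, C8 and C7. Two bonds form, C5-C8 and O4-C7. C5-S9 drops to a single bond, and C8-C7 drops to a single bond.

What stays open we take along the path, from the reactant end onward. Barriers are counted from the complex of the two partners; unless something else is named they are given in electronic energy, in the gas phase, at B3LYP-D3(BJ)/def2-SVP. The path computed for this step runs through the exo saddle point, though the endo one is lower in energy. By bond order is meant the Wiberg bond order in the IAO basis, by charge the IAO charge.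

Watch the two pairs of atoms that have to meet, C5 with C8 and O4 with C7: at 25% of the stretch of the path in which the bonds change the electronic energy at B3LYP-D3(BJ)/def2-SVP in the gas phase is 13.9 kcal/mol above the complex of the two partners, with C5-C8 at 2.32 Å (bond order 0.22), O4-C7 at 2.51 Å (0.12).

Where on this stretch does the transition state lie? The transition state lies at 40% of the stretch of the path in which the bonds change.

How high does it stand? The calculation gives a 16.0 kcal/mol barrier in electronic energy above the complex of the two partners at B3LYP-D3(BJ)/def2-SVP in the gas phase. A second calculation on the same geometry gives a 24.0 kcal/mol barrier in electronic energy above the complex of the two partners at ωB97M-V/def2-TZVP//B3LYP-D3(BJ)/def2-SVP in the gas phase.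

How much of the change in the two new bonds has happened at that point? The two forming bonds have made 35% of their change in bond order at the transition state, on average: by that measure (under 40% early, over 60% late) it is early; where it lies on the way, in per cent of the stretch, is another measure.

Which of the two has come further there? C5-C8 is further along than O4-C7 at the transition state.

And do the two bonds change together or one after the other? Along the path C5-C8 changes before O4-C7.

At what point of the stretch is each of them half changed? C5-C8 is half changed at 42% of the stretch of the path in which the bonds change, and O4-C7 is half changed at 65% of that stretch.

The path runs in one stage.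

Look again at C5-C8 and O4-C7: at 100% of the stretch of the path in which the bonds change the electronic energy at B3LYP-D3(BJ)/def2-SVP in the gas phase is 21.4 kcal/mol below the complex of the two partners, with C5-C8 at 1.55 Å (bond order 0.99), O4-C7 at 1.60 Å (0.85). The point at 100% of that stretch is not the path's end: its energy stands 8.8 kcal/mol above the minimum at the product end of the path. The step has a -30.2 kcal/mol reaction energy in electronic energy between the minima at the two ends of the path at B3LYP-D3(BJ)/def2-SVP in the gas phase. Oxidised sulfur needs a larger basis than def2-SVP. This step's reaction energy is better taken from ωB97M-V/def2-TZVP, which on the same geometries gives -26.7 kcal/mol.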